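`C/[CH:1]=[C:8](\C)[CH:3](C)[NH2:5]`

The six atoms among which every bond change of this fragmentation takes place close a ring at the transition state: C1, C8, C3, N5, H5 and H1. In the reactant `C/[CH:1]=[C:8](\C)[CH:3](C)[NH2:5]` five links of that ring are already bonds. C1 carries H1 and is joined to C8 by the double bond; C8 carries a methyl group and the carbon C3; C3 holds a methyl group and the amino nitrogen N5; N5 holds H5. The sixth link, between H5 and H1, is the one still open.

The products are `[H]/[N:5]=[CH:3]/C`, `C[C:1]#[C:8]C` and `[H][H]`, and their structures fix what has to happen. C3-C8 breaks, which separates the amine carbon from the alkene. C1-H1 breaks and N5-H5 breaks, and H5-H1 forms, which sets the two hydrogen atoms free as one molecule. As drawn, the bond between C8 and C1 goes from double to triple, and the bond between C3 and N5 from single to double.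

Three bonds are cut and one is made in a single step, and the drawing leaves several things open. How high does the energy stand at points along the way, and how high is the barrier? Where on the path does the transition state lie? Do the two bonds to hydrogen give way jointly or in turn?

Two conventions are needed for what comes next. On energies, what follows is electronic energy at B3LYP-D3(BJ)/def2-SVP in the gas phase wherever nothing else is named, with each barrier counted from the minimum at the reactant end of the path. On the bonds, by bond order is meant the Wiberg bond order in the IAO basis.

The place to look at the outset is the carbon-carbon link at the far side of the ring from the two hydrogen atoms, along with the distance between those hydrogens. The calculation finds that 25% into the stretch of the path in which the bonds change, the electronic energy at B3LYP-D3(BJ)/def2-SVP in the gas phase stands at 52.3 kcal/mol above the minimum at the reactant end of the path; H5-H1 is 1.60 Å long (bond order 0.02), C1-H1 is 1.10 Å long (0.88), C3-C8 is 2.14 Å long (0.74), N5-H5 is 1.04 Å long (0.89).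

The next matter is the position of the saddle point. According to the calculation, the transition state comes at 65% of the stretch of the path in which the bonds change. By the computed bond orders, judged by how far the bond changes have come, the transition state is late.

As to height, the calculation gives a 96.9 kcal/mol barrier in electronic energy above the minimum at the reactant end of the path at B3LYP-D3(BJ)/def2-SVP in the gas phase. A single-point evaluation on the same geometries gives a 104.3 kcal/mol barrier in electronic energy above the minimum at the reactant end of the path at ωB97M-V/def2-TZVP//B3LYP-D3(BJ)/def2-SVP in the gas phase.

Beyond the saddle point the question is what remains of the three bonds being cut and how close the two hydrogen atoms have come. There, 73% into the stretch of the path in which the bonds change, the electronic energy at B3LYP-D3(BJ)/def2-SVP in the gas phase stands at 95.1 kcal/mol above the minimum at the reactant end of the path; H5-H1 is 0.81 Å long (bond order 0.74), C1-H1 is 1.78 Å long (0.13), C3-C8 is 2.43 Å long (0.14), N5-H5 is 1.61 Å long (0.18).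

There remains the question of the two bonds to hydrogen, one at carbon and one at nitrogen, for which the calculation does give a verdict: along the path C1-H1 and N5-H5 change together.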